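At the reactant end of the path, the open chain stands as drawn on the left of the arrow: `CO/[CH:8]=[CH:9]/[CH:5]=[CH:6]\[CH2:1]F>>CO[CH2:8]/[CH:9]=[CH:5]\[CH:6]=[CH:1]\F`. Five carbons form its backbone, in the sequence C1, C6, C5, C9, C8. C1 is the saturated end and carries the fluorine and two hydrogens, one of them H1. C6 is double-bonded to C5, C5 is joined by a single bond to C9, and C9 is double-bonded to C8, which carries the methoxy group and one hydrogen.

On the right of the arrow, the same atoms stand in a new arrangement. The former H1 now sits on C8, which holds the methoxy group and two hydrogens, while C1 holds the fluorine and one hydrogen. Both sides are open chains, and each has two carbon-carbon double bonds. The step drawn here, read from left to right, is a [1,5]-sigmatropic hydrogen shift.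

The drawing names the bonds to watch. H1-C8 forms and H1-C1 breaks. Along the backbone, C1-C6 rises to a double bond and C5-C9 rises to a double bond, while C6-C5 drops to a single bond and C9-C8 drops to a single bond. What follows is electronic energy at B3LYP-D3(BJ)/def2-SVP in the gas phase, with each barrier counted from the minimum at the reactant end of the path, wherever nothing else is named. Throughout, bond orders are Wiberg bond orders in the IAO basis.

Where does H1 stand between C1 and C8 on the climb? Once 26% of the stretch of the path in which the bonds change lies behind, the electronic energy at B3LYP-D3(BJ)/def2-SVP in the gas phase has come to 24.4 kcal/mol above the minimum at the reactant end of the path; H1-C8 measures 1.72 Å (bond order 0.15), H1-C1 measures 1.18 Å (0.77).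

Where does the transition state lie on the way of H1 from C1 to C8? The transition state is reached at 47% of the stretch of the path in which the bonds change. Early or late is judged here by the bond orders: on average the two forming and breaking bonds have come 52% of their way at the transition state (early under 40%, late over 60%), which makes it central; the place on the way, in per cent of the stretch, is a second measure.

How high is the barrier to carrying H1 across from C1 to C8? The climb comes out as a 33.7 kcal/mol barrier at B3LYP-D3(BJ)/def2-SVP in the gas phase, in electronic energy, above the minimum at the reactant end of the path, and beside it stands a 38.2 kcal/mol barrier at ωB97M-V/def2-TZVP//B3LYP-D3(BJ)/def2-SVP in the gas phase, in electronic energy, above the minimum at the reactant end of the path. The path has a single stage.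

What do H1-C8 and H1-C1 show on the product side of the transition state? Once 50% of the stretch of the path in which the bonds change lies behind, the electronic energy at B3LYP-D3(BJ)/def2-SVP in the gas phase has come to 33.4 kcal/mol above the minimum at the reactant end of the path; H1-C8 measures 1.36 Å (bond order 0.53), H1-C1 measures 1.51 Å (0.37).

From the point at 50% of that stretch the energy has 28.4 kcal/mol yet to fall to the minimum at the product end of the path. The calculation gives a 5.0 kcal/mol reaction energy at B3LYP-D3(BJ)/def2-SVP in the gas phase, in electronic energy, between the minima at the two ends of the path.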